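The 2-pyridyl reaction is drawn as `c1ccc(/[CH:6]=[CH:4]/[CH2:8][B:3]2OCCO2)nc1>>c1ccc([C@@H:6]([CH:4]=[CH2:8])[B:3]2OCCO2)nc1`. Its partner is `Brc1ccc(/[CH:6]=[CH:4]/[CH2:8][B:3]2OCCO2)cc1`, which carries the same allyl chain and the same boron ester. In both, B3-C6 forms and B3-C8 breaks. The varied group sits on C6, an atom that gains a bond, while C8 at the far end of the chain stays a methylene carbon in both reactants. The 2-pyridyl ring has its nitrogen next to the ring carbon attached to C6. The 4-bromophenyl ring has its bromine at the para position.

What should this swap on C6 do? The forecaster expected the more electron-poor 2-pyridyl ring to accommodate negative character building at C6. It also reasoned that the ring nitrogen could reach toward boron in the transition state but not in the reactant. Both effects should point toward the 2-pyridyl member having the lower barrier, and the gap should stay limited because the nitrogen contact would be only partly developed at the transition state.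

Barriers are counted from the reactant at its lowest located minimum; unless something else is named they are given in electronic energy, in the gas phase, at ωB97M-V/def2-TZVP//B3LYP-D3(BJ)/def2-SVP. On the direction, the blind forecast that the 2-pyridyl member would have the lower barrier holds: the barrier in electronic energy above the reactant at its lowest located minimum at ωB97M-V/def2-TZVP//B3LYP-D3(BJ)/def2-SVP in the gas phase for the 4-bromophenyl member, 40.5 kcal/mol, is higher than that for the 2-pyridyl member, 39.2 kcal/mol. The blind forecast of 3.0 kcal/mol for the gap by which the 2-pyridyl member would lie below the other, both barriers taken in electronic energy above the reactant at its lowest located minimum at ωB97M-V/def2-TZVP//B3LYP-D3(BJ)/def2-SVP in the gas phase, came out 1.7 kcal/mol too large, which counts as a hit.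

What difference do the two transition states have to answer for? In the calculation, the barrier in electronic energy above the reactant at its lowest located minimum at ωB97M-V/def2-TZVP//B3LYP-D3(BJ)/def2-SVP in the gas phase of the 2-pyridyl member lies 1.3 kcal/mol below that of the 4-bromophenyl member.

A sceptic now wants the geometries, and a definition comes with them. By bond order is meant the Wiberg bond order in the IAO basis, at B3LYP-D3(BJ)/def2-SVP. The change sits on C6. The bond to ask about next is B3-C6. The optimised structures have B3-C6 at 1.83 Å at the transition state of the 4-bromophenyl member and B3-C6 at 1.86 Å at the transition state of the 2-pyridyl member.

And the bond that boron leaves, along with the overall progress? The two members are about the same in the B3-C8 distance, the mean share of their change in bond order that the two forming and breaking bonds have made and the synchronicity, all at the transition state.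

Each member's two bonds to boron can also be set side by side. B3-C8 at the transition state of the 4-bromophenyl member, 1.92 Å, is longer than B3-C6, 1.83 Å. B3-C6 at the transition state of the 2-pyridyl member, 1.86 Å, is shorter than B3-C8, 1.90 Å, and B3-C8 and B3-C6 are about equally far along at the transition state of the 2-pyridyl member.

Where on the path do the two saddle points stand? The transition state is central in both members.

Where does the step end? The reaction energy in electronic energy between the separate, relaxed molecules of the two sides at ωB97M-V/def2-TZVP//B3LYP-D3(BJ)/def2-SVP in the gas phase for the 4-bromophenyl member, 4.5 kcal/mol, and that for the 2-pyridyl member, 5.4 kcal/mol, are about the same.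

What do the barriers come to with the method that gave the geometries? The barrier in electronic energy above the reactant at its lowest located minimum at B3LYP-D3(BJ)/def2-SVP in the gas phase for the 4-bromophenyl member, 42.0 kcal/mol, is higher than that for the 2-pyridyl member, 40.6 kcal/mol.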